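The groups around the reacting atoms can be read off the drawing `C/[N+:3]([O-:7])=[CH:8]/c1ccccc1Cl.N#CC[C:1]#[CH:6]>>C[N:3]1[O:7][CH:6]=[C:1](CC#N)[C@@H:8]1c1ccccc1Cl`. C8 carries one hydrogen and an ortho-chlorophenyl ring, and it is double-bonded to N3. N3 bears a methyl group and the formally negative O7. In the alkyne, C1 carries a cyanomethyl group and C6 carries a hydrogen. Two bonds form, C8-C1 and O7-C6, and the product holds a five-membered ring of N3, O7, C6, C1 and C8. C8-N3 drops to a single bond, and the triple bond C1-C6 becomes a double bond.

As drawn, from left to right, this step is a 1,3-dipolar cycloaddition of a nitrone to an alkyne.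

The forecaster reasoned that an alkyne should react somewhat less readily than an alkene toward a nitrone. It expected the ortho-chlorophenyl and cyanomethyl groups to nudge the electronic barrier upward. The reaction should be exothermic, the forecaster argued, because two sigma bonds replace two pi bonds, one of them an alkyne pi bond.

How high is the climb? Energies are given in electronic energy at ωB97M-V/def2-TZVP//B3LYP-D3(BJ)/def2-SVP in the gas phase and a barrier is counted from the separated molecules, unless something else is named. The calculation arrives at a 12.3 kcal/mol barrier above the separated molecules, in electronic energy at ωB97M-V/def2-TZVP//B3LYP-D3(BJ)/def2-SVP in the gas phase. The blind forecast of 17.0 kcal/mol for the barrier in electronic energy above the separated molecules at ωB97M-V/def2-TZVP//B3LYP-D3(BJ)/def2-SVP in the gas phase proved 4.7 kcal/mol too high.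

The kinds of energy can now be taken in turn. Zero-point motion brings a 13.4 kcal/mol barrier above the separated molecules, in electronic energy with zero-point energy at ωB97M-V/def2-TZVP//B3LYP-D3(BJ)/def2-SVP in the gas phase. The thermal correction brings a 12.9 kcal/mol barrier above the separated molecules, in enthalpy at ωB97M-V/def2-TZVP//B3LYP-D3(BJ)/def2-SVP in the gas phase.

The free energy of activation is the difference in Gibbs free energy between the transition state and the starting molecules, the quantity that enters a rate constant.

The harmonic treatment yields a 26.6 kcal/mol barrier above the separated molecules, in free energy (harmonic, 1 atm) at ωB97M-V/def2-TZVP//B3LYP-D3(BJ)/def2-SVP in the gas phase. A change of standard state yields a 24.7 kcal/mol barrier above the separated molecules, in free energy (harmonic, 1 M) at ωB97M-V/def2-TZVP//B3LYP-D3(BJ)/def2-SVP in the gas phase. With the low modes handled separately, the figure becomes a 27.4 kcal/mol barrier above the separated molecules, in free energy (low modes after Grimme, 1 atm) at ωB97M-V/def2-TZVP//B3LYP-D3(BJ)/def2-SVP in the gas phase. The same treatment on the other standard state gives a 25.5 kcal/mol barrier above the separated molecules, in free energy (low modes after Grimme, 1 M) at ωB97M-V/def2-TZVP//B3LYP-D3(BJ)/def2-SVP in the gas phase.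

The count can also start elsewhere, from the minimum at the reactant end of the path, where the two partners sit as a complex. From that zero the saddle point stands at a 21.3 kcal/mol barrier above the complex of the two partners, in electronic energy at ωB97M-V/def2-TZVP//B3LYP-D3(BJ)/def2-SVP in the gas phase. The free-energy count from the same zero comes to a 23.5 kcal/mol barrier above the complex of the two partners, in free energy (harmonic, 1 M) at ωB97M-V/def2-TZVP//B3LYP-D3(BJ)/def2-SVP in the gas phase.

The path closes with a reaction energy that comes to -41.8 kcal/mol between the minima at the two ends of the path, in electronic energy at ωB97M-V/def2-TZVP//B3LYP-D3(BJ)/def2-SVP in the gas phase. The geometry method shows a reaction energy that comes to -36.6 kcal/mol between the minima at the two ends of the path, in electronic energy at B3LYP-D3(BJ)/def2-SVP in the gas phase. The step has a reaction energy that comes to -50.3 kcal/mol between the separate, relaxed molecules of the two sides, in electronic energy at ωB97M-V/def2-TZVP//B3LYP-D3(BJ)/def2-SVP in the gas phase. The blind forecast of -36.0 kcal/mol for the reaction energy in electronic energy between the separate, relaxed molecules of the two sides at ωB97M-V/def2-TZVP//B3LYP-D3(BJ)/def2-SVP in the gas phase proved 14.3 kcal/mol too high.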